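`CO[C:8](=[CH2:1])[O:2][CH2:6][C:9](C(=O)N(C)C)=[CH2:4]`

What happens to the barrier and the transition state of this rearrangement when the dimethylcarbamoyl group on C9 is replaced by a phenoxy group?

The dimethylcarbamoyl member is drawn as `CO[C:8](=[CH2:1])[O:2][CH2:6][C:9](C(=O)N(C)C)=[CH2:4]>>CO[C:8]([CH2:1][CH2:4][C:9](C(=O)N(C)C)=[CH2:6])=[O:2]`, the phenoxy member as `CO[C:8]([O:2][CH2:6][C:9](Oc1ccccc1)=[CH2:4])=[CH2:1]>>CO[C:8](=[O:2])[CH2:1][CH2:4][C:9](Oc1ccccc1)=[CH2:6]`. C8 carries a methoxy group, O2 and the methylene end C1. C9 carries the varied group and is joined to C6 and to C4. In both drawings C1-C4 forms and O2-C6 breaks. Six atoms take part, in the chain from C1 through C8, O2, C6 and C9 to C4. The varied group stands on C9, next to C4, which gains a bond, and next to C6, which loses one.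

The forecaster reasoned that the two oxygens on C8 would make C1 strongly nucleophilic. It expected the step to gain if C4 were electrophilic. The forecaster thought that the dimethylcarbamoyl carbonyl would draw density from C4 and polarize the forming C1-C4 bond in the favorable direction. It expected the phenoxy group to act as a pi donor that would raise the density at C4 and make it a poorer partner for C1. The forecaster judged that this electronic matching would be decisive. The forecaster concluded that the dimethylcarbamoyl member would have the lower barrier, and it guessed a figure for the gap.

The setting, unless another is named: electronic energy, ωB97M-V/def2-TZVP//B3LYP-D3(BJ)/def2-SVP, the gas phase, with a barrier measured from the reactant at its lowest located minimum. Each member's transition state is a boat; the chair paths are not compared here. The blind forecast that the dimethylcarbamoyl member would have the lower barrier holds: the barrier in electronic energy above the reactant at its lowest located minimum at ωB97M-V/def2-TZVP//B3LYP-D3(BJ)/def2-SVP in the gas phase for the dimethylcarbamoyl member, 24.3 kcal/mol, is lower than that for the phenoxy member, 29.0 kcal/mol. Between the two members, the barrier in electronic energy above the reactant at its lowest located minimum at ωB97M-V/def2-TZVP//B3LYP-D3(BJ)/def2-SVP in the gas phase of the phenoxy member lies 4.7 kcal/mol above that of the dimethylcarbamoyl member. On the size of that gap, the blind forecast of 2.0 kcal/mol for the gap by which the dimethylcarbamoyl member would lie below the other, both barriers taken in electronic energy above the reactant at its lowest located minimum at ωB97M-V/def2-TZVP//B3LYP-D3(BJ)/def2-SVP in the gas phase, came out 2.7 kcal/mol too small.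

The transition states come next, bond by bond. The charges are IAO charges and the bond orders are of Wiberg's kind, in the IAO basis, at B3LYP-D3(BJ)/def2-SVP. The forming bond C1-C4 comes up now. The share of its change in bond order that C1-C4 has made at the transition state of the phenoxy member, 24%, is smaller than that at the transition state of the dimethylcarbamoyl member, 37%. The bond at the other neighbour of C9 is the breaking one, O2-C6, and in the calculation the share of its change in bond order that O2-C6 has made at the transition state of the phenoxy member, 52%, is larger than that at the transition state of the dimethylcarbamoyl member, 35%. Each member can also be read on its own: C1-C4 and O2-C6 are about equally far along at the transition state of the dimethylcarbamoyl member, and O2-C6 is further along than C1-C4 at the transition state of the phenoxy member. On the path as a whole, the transition state is early in both members.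

The charges at the transition state sit on the same atoms. At the methylene end, the charge on C1 at the transition state of the dimethylcarbamoyl member, -0.39 e, and that at the transition state of the phenoxy member, -0.37 e, are about the same. The two atoms joined to C9 are C4 and C6. For C4, the charge on C4 at the transition state of the dimethylcarbamoyl member, -0.21 e, is more positive than that at the transition state of the phenoxy member, -0.29 e; for C6, the charge on C6 at the transition state of the dimethylcarbamoyl member, -0.07 e, is more positive than that at the transition state of the phenoxy member, -0.14 e.

The step ends in `C=C(CCC(=O)OC)C(=O)N(C)C` and `C=C(CCC(=O)OC)Oc1ccccc1`. For these end points, the reaction energy in electronic energy between the reactant and the product, each at its lowest located minimum at ωB97M-V/def2-TZVP//B3LYP-D3(BJ)/def2-SVP in the gas phase for the dimethylcarbamoyl member, -39.1 kcal/mol, and that for the phenoxy member, -38.7 kcal/mol, are about the same.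

One atom of the breaking bond remains, O2, which ends up as the carbonyl oxygen on C8. The charge on O2 at the transition state of the dimethylcarbamoyl member, -0.40 e, is more positive than that at the transition state of the phenoxy member, -0.44 e. Does the charge on O2 at the transition state go along with the barrier in this pair?

In this pair the lower barrier in electronic energy above the reactant at its lowest located minimum at ωB97M-V/def2-TZVP//B3LYP-D3(BJ)/def2-SVP in the gas phase goes with the less negative charge on O2 at the transition state.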